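`CO[C:1]([C:5](C)=[CH2:8])=[CH2:2].FC(F)C[CH:4]=[O:9]`

Notes to self on this cycloaddition. C1 carries the methoxy group and C5 carries a methyl group, and the two carbons are joined to each other. Each holds a methylene end: C2 on C1, C8 on C5. On the other partner, the aldehyde carbon C4 is double-bonded to O9 and holds a methylene that leads to the difluoromethyl group. The whole step as drawn: `CO[C:1]([C:5](C)=[CH2:8])=[CH2:2].FC(F)C[CH:4]=[O:9]>>CO[C:1]1=[C:5](C)[CH2:8][C@H:4](CC(F)F)[O:9][CH2:2]1`. The step drawn here, read from left to right, is a hetero-Diels-Alder reaction of a diene with a heterodienophile.

Reading the drawing, C8-C4 and C2-O9 are the new bonds, and the ring of the product has six atoms. C4-O9 drops to a single bond, C1-C2 and C8-C5 each drop to a single bond, and C5-C1 rises to a double bond.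

From the structures one would expect the methoxy group to raise the occupied frontier orbital of the diene. The forecaster reasoned that the difluoromethyl group would lower the orbital under attack and make the aldehyde a somewhat better partner. The forecaster judged that the pairing of O9 with C2 would be less favorable for the methoxy group, and that the barrier should sit above that of the best pairing. The forecaster argued that two new single bonds formed at the cost of two pi bonds should release energy. The gain should be smaller than in an all-carbon case, since a carbon-oxygen double bond would be given up. The double bond beside the methoxy oxygen should give the product some stabilization.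

Time for numbers, with the convention stated once: the level is ωB97M-V/def2-TZVP//B3LYP-D3(BJ)/def2-SVP in the gas phase, the energies are given in electronic energy and a barrier is counted from the separated molecules, unless something else is named. The calculation gives a barrier that comes to 26.8 kcal/mol above the separated molecules, in electronic energy at ωB97M-V/def2-TZVP//B3LYP-D3(BJ)/def2-SVP in the gas phase. The blind forecast of 24.0 kcal/mol for the barrier in electronic energy above the separated molecules at ωB97M-V/def2-TZVP//B3LYP-D3(BJ)/def2-SVP in the gas phase lies 2.8 kcal/mol under the calculated value.

Same saddle point, other kinds of energy. Zero-point energy brings a barrier that comes to 28.6 kcal/mol above the separated molecules, in electronic energy with zero-point energy at ωB97M-V/def2-TZVP//B3LYP-D3(BJ)/def2-SVP in the gas phase. The enthalpy of activation is the enthalpy difference between the transition state and the starting molecules: electronic energy plus zero-point energy, thermal motion and the pressure-volume term. Here the saddle point stands at a barrier that comes to 27.9 kcal/mol above the separated molecules, in enthalpy at ωB97M-V/def2-TZVP//B3LYP-D3(BJ)/def2-SVP in the gas phase. Free energy brings a barrier that comes to 42.2 kcal/mol above the separated molecules, in free energy (harmonic, 1 atm) at ωB97M-V/def2-TZVP//B3LYP-D3(BJ)/def2-SVP in the gas phase. Switching the standard state gives a barrier that comes to 40.3 kcal/mol above the separated molecules, in free energy (harmonic, 1 M) at ωB97M-V/def2-TZVP//B3LYP-D3(BJ)/def2-SVP in the gas phase. The treatment of the low modes gives a barrier that comes to 42.7 kcal/mol above the separated molecules, in free energy (low modes after Grimme, 1 atm) at ωB97M-V/def2-TZVP//B3LYP-D3(BJ)/def2-SVP in the gas phase. With the standard state switched as well, the entry is a barrier that comes to 40.8 kcal/mol above the separated molecules, in free energy (low modes after Grimme, 1 M) at ωB97M-V/def2-TZVP//B3LYP-D3(BJ)/def2-SVP in the gas phase.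

Now the zero of the count. The complex is a starting point of its own, and from it the path has a barrier that comes to 29.3 kcal/mol above the complex of the two partners, in electronic energy at ωB97M-V/def2-TZVP//B3LYP-D3(BJ)/def2-SVP in the gas phase. The same complex also carries a barrier that comes to 34.0 kcal/mol above the complex of the two partners, in free energy (harmonic, 1 atm) at ωB97M-V/def2-TZVP//B3LYP-D3(BJ)/def2-SVP in the gas phase.

That leaves where the step leads. The step has a reaction energy of -26.2 kcal/mol between the separate, relaxed molecules of the two sides, in electronic energy at ωB97M-V/def2-TZVP//B3LYP-D3(BJ)/def2-SVP in the gas phase. The blind forecast of -21.0 kcal/mol for the reaction energy in electronic energy between the separate, relaxed molecules of the two sides at ωB97M-V/def2-TZVP//B3LYP-D3(BJ)/def2-SVP in the gas phase lies 5.2 kcal/mol over the calculated value. The path ends with a reaction energy of -22.1 kcal/mol between the minima at the two ends of the path, in electronic energy at ωB97M-V/def2-TZVP//B3LYP-D3(BJ)/def2-SVP in the gas phase. The same path shows a reaction energy of -20.9 kcal/mol between the minima at the two ends of the path, in electronic energy at B3LYP-D3(BJ)/def2-SVP in the gas phase.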